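I start from the drawing: `CC(C)(Br)[C:3]#[CH:8].C[BH:5]C>>CC(C)(Br)[C:3](=[CH2:8])[B:5](C)C`. The forecaster thought that the boron would engage the triple bond and that the hydrogen would move in the same motion. The step drawn here, read from left to right, is a hydroboration of an alkyne by a free monomeric borane, boron and hydrogen adding to one side over four centres. Partner A is `[CH:8]#[C:3]C(C)(C)Br`, which bears C3 and C8, and partner B is `C[BH:5]C`, which bears B5 and H5.

I read the structures next. C3 is the inner alkyne carbon and carries a carbon with two methyl groups and a bromine. C8 is the terminal carbon. B5 carries two methyl groups and H5. C3-B5 and C8-H5 form, and B5-H5 breaks.

Now the forecaster's line of thought. The forecaster reasoned that the two methyl groups on boron would press against the group on C3. It reasoned that C8 would carry positive character less well than a substituted carbon would. The forecaster concluded that both effects should raise the barrier for this sense of addition. It guessed one figure for that barrier. The forecaster pictured boron arriving at the triple bond ahead of the hydrogen transfer. It expected an early transition state. The forecaster assumed that the carbon-boron distance would still be long at that point. It expected the boron-hydrogen bond to be stretched only modestly. The forecaster guessed one length for each of the two.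

That is the forecast. I turn to the calculation and take the geometry one bond at a time.

I begin with the bond between carbon and boron. The calculation has C3-B5 at 1.58 Å at the product end of the path, and C3-B5 at 1.98 Å at the transition state. The forecast of 1.75 Å for C3-B5 is 0.23 Å shorter than the calculated value.

The bond that breaks comes next. The optimised structure starts from B5-H5 at 1.21 Å at the reactant end of the path and has B5-H5 at 1.23 Å at the transition state. The forecast of 1.32 Å for B5-H5 is 0.09 Å longer than the calculated value and counts as a hit.

One bond remains. The path carries C8-H5 at 1.98 Å, and ends with C8-H5 at 1.09 Å at the product end of the path.

Lengths alone leave me short of a measure of progress, so I need a scale. By bond order is meant the Wiberg bond order in the IAO basis, by charge the IAO charge, at B3LYP-D3(BJ)/def2-SVP. At the saddle point I count a bond order of 0.39 for C3-B5 at the transition state, a bond order of 0.07 for C8-H5 and a bond order of 0.83 for B5-H5. The link between the two alkyne carbons stands at a bond order of 2.41 for C3-C8.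

How far has each bond come? C3-B5 has covered 37% of the way to its product bond order. C8-H5 has covered 7% of the way to its product bond order, and B5-H5 has covered 14% of the way to its product bond order. On average the three forming and breaking bonds stand at 19% of their change in bond order. The path has a single stage. The blind forecast that the transition state would be early holds: the saddle point is early.

Next I follow the charge. On boron I find B5 with a charge of 0.21 e at the reactant end of the path, and then B5 with a charge of 0.04 e at the transition state. Between the two molecules, partner A has given up 0.23 e of charge at the transition state. On the other side of the ledger, partner B has taken up 0.23 e of charge at the transition state.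

Which pair of orbitals lies closer? The two I need are the HOMO of partner A at -7.3 eV at B3LYP-D3(BJ)/def2-SVP and the LUMO of partner B at -0.7 eV at B3LYP-D3(BJ)/def2-SVP. The gap from the HOMO of partner B to the LUMO of partner A at B3LYP-D3(BJ)/def2-SVP, 7.3 eV, is larger than the gap from the HOMO of partner A to the LUMO of partner B at B3LYP-D3(BJ)/def2-SVP, 6.5 eV.

Now I come to energies, and I fix the convention. Unless something else is named, an energy here is an electronic energy at ωB97M-V/def2-TZVP on geometries from B3LYP-D3(BJ)/def2-SVP in the gas phase, and a barrier is counted from the separated molecules. What does it cost to bend the two molecules into place? The electronic distortion energy of partner B at B3LYP-D3(BJ)/def2-SVP in the gas phase, 14.9 kcal/mol, is larger than that of partner A, 5.5 kcal/mol. Against that stands an electronic interaction energy of -18.2 kcal/mol between the two distorted partners at the transition state at B3LYP-D3(BJ)/def2-SVP in the gas phase. The 5.5 kcal/mol of electronic energy to distort partner A, the 14.9 kcal/mol of electronic energy to distort partner B and the electronic interaction energy of -18.2 kcal/mol between them add up to the barrier of 2.2 kcal/mol in electronic energy above the separated molecules at B3LYP-D3(BJ)/def2-SVP in the gas phase.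

I look at the whole step once. Across it the calculation has a reaction energy of -49.7 kcal/mol in electronic energy between the separate, relaxed molecules of the two sides at ωB97M-V/def2-TZVP//B3LYP-D3(BJ)/def2-SVP in the gas phase.

The height of the barrier comes last. With the saddle point and the minima on both sides kept as optimised at B3LYP-D3(BJ)/def2-SVP, the barrier in electronic energy above the separated molecules in the gas phase comes to 2.2 kcal/mol at B3LYP-D3(BJ)/def2-SVP, 10.0 kcal/mol at B3LYP/6-31G(d) and 3.2 kcal/mol at ωB97M-V/def2-TZVP. The blind forecast of 10.0 kcal/mol for the barrier in electronic energy above the separated molecules at ωB97M-V/def2-TZVP//B3LYP-D3(BJ)/def2-SVP in the gas phase lies 6.8 kcal/mol over the calculated value.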